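The bonds to make in `C[C:6](O)=[O:1].C=[C:9]=[CH:5]C>>C=[C:9]1[C:6](C)(O)[O:1][CH:5]1C` are C6-C9 and O1-C5, and the bonds to take from double to single are C5-C9 and C6-O1. The steps classed with this one are steps that start from two molecules, taken from a public data set and computed anew; they share one pattern of bonds with it: a carbon-carbon bond forms, a carbon-oxygen bond forms, a carbon-carbon double bond becomes a single bond and a carbon-oxygen double bond becomes a single bond. Membership goes by the changing bonds and by which of them share an atom, not by what else the molecules bear; the largest member has 10 non-hydrogen atoms. One molecule is acetic acid, `C[C:6](=[O:1])O`. Its carbonyl carbon C6 carries a methyl group, a hydroxyl group and the double bond to O1. The other molecule is an allene, `C=[C:9]=[CH:5]C`, a chain of four carbons with two double bonds that share the central carbon C9. One of these double bonds runs out to a methylene end, and the other runs to C5, which carries one hydrogen and a methyl group. C9 carries no hydrogen. The acid's carbonyl pair adds across the allene's inner double bond, with carbon C6 going to the central carbon C9 and oxygen O1 going to C5. The reacting atoms form a ring of four atoms at the saddle point. What is new in the product is a four-membered ring with one oxygen in it: C6 now bears its methyl and hydroxyl groups on a saturated ring carbon, C5 bears its methyl group and hydrogen beside O1, and C9 carries a double bond to the methylene end, outside the ring. Geometries from B3LYP-D3(BJ)/def2-SVP; on them electronic energies in the gas phase, barriers from the separated molecules. +2.8 kcal/mol: by so much this step's barrier moves from B3LYP-D3(BJ)/def2-SVP, 57.6 kcal/mol, to ωB97M-V/def2-TZVP, 60.4 kcal/mol. For that change the class's median is +1.0 kcal/mol over 193 steps computed alike; eight of ten lie between -0.5 kcal/mol and +3.1 kcal/mol; this step lies inside that span. Between B3LYP-D3(BJ)/def2-SVP and ωB97M-V/def2-TZVP the class moves by +1.0 kcal/mol in the median, less than the scatter around it: what counts on a next step of this class computed alike is the allowance, 2.1 kcal/mol around the barrier at B3LYP-D3(BJ)/def2-SVP with the median added: it held in eight of ten or more of these steps. Left as it stands, this step's 57.6 kcal/mol at B3LYP-D3(BJ)/def2-SVP lies 2.8 kcal/mol from its barrier at ωB97M-V/def2-TZVP; with the median added the sum reads 58.6 kcal/mol and misses by 1.8 kcal/mol: within the allowance. This step is one of the 193 steps counted.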